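`C[n:7]1[n:8][n:4][c:1](CC(F)F)[n:5]1>>C[N-:7][N+:5]#[C:1]CC(F)F.[N:8]#[N:4]`

`CCCC[c:1]1[n:4][n:8][n:7](C)[n:5]1>>CCCC[C:1]#[N+:5][N-:7]C.[N:4]#[N:8]`

Each of the two reactions drawn here, read from left to right, is a loss of dinitrogen from a 2-substituted tetrazole to a nitrile imine.

One group is swapped and nothing else: the difluoromethyl member carries a difluoromethyl group where the propyl member carries a propyl group. In each reactant that group sits on a methylene carbon, and the methylene carbon sits on ring carbon C1. C1 is a reacting atom. The changed group is on no reacting atom: the methylene stands between it and C1. Both reactants are tetrazoles, each a five-membered ring of four nitrogens and one carbon, with a methyl group on one ring nitrogen. That nitrogen is N7, with ring neighbours N5 and N8; C1 lies between N4 and N5. The same two ring bonds break in both reactions, C1-N4 and N7-N8, and no bond forms between atoms that were apart. The ring opens, and N4 and N8, still joined to each other, leave as dinitrogen, drawn with a triple bond. An open chain stays behind, the nitrile imine: C1 triple-bonded to N5, N5 bonded to N7, a formal plus charge on N5 and a formal minus charge on N7. N7 keeps its methyl group, and C1 keeps the methylene with the changed group.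

Which barrier is the lower is said only for gaps over 1.0 kcal/mol; every barrier below is an electronic energy in the gas phase; for either member a barrier is the height above the reactant at its lowest located minimum; the energies at both levels rest on the geometries optimised at B3LYP-D3(BJ)/def2-SVP. At B3LYP/def2-SVP the calculation gives 45.7 kcal/mol for the difluoromethyl member and 44.4 kcal/mol for the propyl member; the gap is 1.3 kcal/mol, and the lower barrier is the propyl member's. At B3LYP-D3(BJ)/def2-SVP one finds a barrier of 45.6 kcal/mol for the difluoromethyl member and of 44.0 kcal/mol for the propyl member; between the two lies a gap of 1.6 kcal/mol, the propyl member being the lower. With the change of level the difluoromethyl member's barrier moves by -0.1 kcal/mol and the propyl member's by -0.4 kcal/mol; the propyl member's barrier less the difluoromethyl member's makes a gap of -1.3 kcal/mol before the change and of -1.6 kcal/mol after, a move of 0.3 kcal/mol. Taking the counted pairs of the class together, 46 pairs of 46 reactions, the same change of level moves a barrier by 0.3 kcal/mol in the median and a pair's gap by 0.2 kcal/mol, sizes without sign; eight of ten gaps move by 0.4 kcal/mol or less; of the 25 pairs whose gap is called at B3LYP/def2-SVP, the order is kept at B3LYP-D3(BJ)/def2-SVP by 23, turned round by none and too close to call for 2; the count holds this pair too. When a further pair of the class is taken up, the gap at B3LYP-D3(BJ)/def2-SVP is estimated as the gap at B3LYP/def2-SVP, plus or minus 0.4 kcal/mol in eight cases of ten; the barriers themselves move somewhat further: 0.3 kcal/mol in the median against 0.2 kcal/mol, less than twice as far; how true either level is lies outside these numbers. For this pair the gap's move is 0.3 kcal/mol: within the 0.4 kcal/mol of eight in ten; the pair's order holds: the propyl member has the lower barrier at B3LYP/def2-SVP and at B3LYP-D3(BJ)/def2-SVP.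

How often such an estimate holds was counted on some computed cases of the class; for further cases it may hold less often.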